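The forecaster's first thought on seeing `CO[B:3](OC)[CH2:1]/[CH:7]=[CH:8]/Cl.c1coc([CH:6]=[O:4])n1>>CO[B:3](OC)[O:4][C@@H:6](c1ncco1)[C@H:8](Cl)[CH:7]=[CH2:1]` was of a single ring in which every change would happen in one go. As drawn, from left to right, this step is an allylboration of an aldehyde. Partner A is `CO[B:3]([CH2:1]/[CH:7]=[CH:8]/Cl)OC`, which bears C1, B3, C7 and C8, and partner B is `[O:4]=[CH:6]c1ncco1`, which bears O4 and C6.

Reading the drawing: in partner A, B3 carries two methoxy groups and C1, C1 is joined to C7, and C7 is double-bonded to C8, which bears the chlorine. In partner B, C6 is the aldehyde carbon, double-bonded to O4 and attached to a five-membered oxazole ring. As drawn, C8-C6 and B3-O4 form and C1-B3 breaks, while C7-C1 rises to a double bond and both C8-C7 and O4-C6 drop to single bonds. The reacting atoms B3, C1, C7, C8, C6 and O4 form a ring of six atoms, and on this path they lie at the saddle point roughly as in the boat form of cyclohexane.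

Now the forecast, structures only. The forecaster reasoned that the two methoxy groups would donate into the empty orbital on boron and leave it a weaker Lewis acid. It expected the oxazole ring to make C6 more electrophilic and the chlorine on C8 to slow the carbon-carbon bond formation somewhat. The forecaster assumed that the boat would pay for eclipsing along the allyl fragment and, mistakenly, for a flagpole interaction between the oxazolyl group and the methoxy groups: flagpole positions lie on opposite atoms of the ring, whereas C6 and B3 are separated only by O4. From all this it guessed one figure for the barrier. The boron-oxygen bond should already be short at the saddle point, and the carbon-carbon bond should still be long. The forecaster thought the boat would spread the reacting ends apart and stretch C8-C6 slightly. It guessed a length for each of these two bonds. The forecaster concluded that a saddle point with that mix of bonds should be central.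

Over to the calculation, geometry to begin with. The new carbon-carbon bond ends the path with C8-C6 measuring 1.54 Å at the product end of the path, and the optimised saddle point has C8-C6 measuring 2.25 Å at the transition state. The forecast of 2.28 Å for C8-C6 is 0.03 Å longer than the calculated value and counts as a hit. Boron and oxygen close the path with B3-O4 measuring 1.37 Å at the product end of the path, and the saddle point has B3-O4 measuring 1.55 Å at the transition state. For this pair, the forecast of 1.66 Å for B3-O4 is 0.11 Å longer than the calculated value and counts as a hit. In the breaking bond the path opens with C1-B3 measuring 1.60 Å at the reactant end of the path and comes to C1-B3 measuring 1.83 Å at the transition state.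

The saddle point has a single imaginary frequency of 379i cm-1. C8-C6 makes up 54% of the stretching of the three forming and breaking bonds in the imaginary mode, C1-B3 makes up 32% of the stretching of the three forming and breaking bonds in the imaginary mode, and B3-O4 makes up 14% of the stretching of the three forming and breaking bonds in the imaginary mode.

Next, how far each bond has come. Bond orders are Wiberg bond orders in the IAO basis and charges are IAO charges, at B3LYP-D3(BJ)/def2-SVP. The bonds that form and break stand at a bond order of 0.31 for C8-C6 at the transition state, a bond order of 0.71 for B3-O4 and a bond order of 0.58 for C1-B3. Around the ring the calculation also has a bond order of 1.29 for C7-C1, a bond order of 1.48 for C8-C7 and a bond order of 1.35 for O4-C6. C8-C6 has covered 32% of the way to its product bond order, and B3-O4 has covered 65% of the way to its product bond order. C1-B3 has covered 38% of the way to its product bond order. The three forming and breaking bonds have made 45% of their change in bond order on average, and the saddle point has a synchronicity of 0.78 at the transition state. The blind forecast that the transition state would be central holds: the saddle point is central.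

Orbitals next. The gap from the HOMO of partner B to the LUMO of partner A at B3LYP-D3(BJ)/def2-SVP, 7.5 eV, is larger than the gap from the HOMO of partner A to the LUMO of partner B at B3LYP-D3(BJ)/def2-SVP, 4.1 eV.

Then the energies. Barriers are counted from the separated molecules; unless something else is named they are given in electronic energy, in the gas phase, at ωB97M-V/def2-TZVP//B3LYP-D3(BJ)/def2-SVP. The step as a whole has a reaction energy in electronic energy between the separate, relaxed molecules of the two sides at ωB97M-V/def2-TZVP//B3LYP-D3(BJ)/def2-SVP in the gas phase that comes to -45.0 kcal/mol. Splitting the saddle point into its partners, the electronic distortion energy of partner A at B3LYP-D3(BJ)/def2-SVP in the gas phase, 47.2 kcal/mol, is larger than that of partner B, 9.4 kcal/mol. The 47.2 kcal/mol of electronic energy to distort partner A, the 9.4 kcal/mol of electronic energy to distort partner B and the electronic interaction energy of -47.4 kcal/mol between them add up to the barrier of 9.2 kcal/mol in electronic energy above the separated molecules at B3LYP-D3(BJ)/def2-SVP in the gas phase. The climb on the reference footing comes out as a 17.8 kcal/mol barrier in electronic energy above the separated molecules at ωB97M-V/def2-TZVP//B3LYP-D3(BJ)/def2-SVP in the gas phase. The blind forecast of 16.0 kcal/mol for the barrier in electronic energy above the separated molecules at ωB97M-V/def2-TZVP//B3LYP-D3(BJ)/def2-SVP in the gas phase lies 1.8 kcal/mol under the calculated value and counts as a hit.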